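Look first at the groups around the reacting atoms in this step: `Fc1ccccc1[CH2:3][OH:4].C/[CH:9]=[N:7]/C>>Fc1ccccc1[CH:3]=[O:4].C[CH2:9][NH:7]C`. As drawn, from left to right, this step is an uncatalysed transfer of two hydrogens from an alcohol to an imine.

What do you see on the left? The alcohol `[OH:4][CH2:3]c1ccccc1F` is a benzene ring with a fluorine on one ring carbon and, on the neighbouring ring carbon, the carbinol carbon C3. So two ring carbons lie between the fluorine and C3. Besides the ring, C3 bears the oxygen O4, the named hydrogen H3 and one further hydrogen that takes no part in the change. O4 carries H4. The imine `C/[CH:9]=[N:7]/C` is a small molecule by comparison: C9 bears a methyl group and one hydrogen, and it is double-bonded to N7, which bears a methyl group of its own and no hydrogen. All four species as drawn are neutral, with no formal charge on any atom.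

Which bonds have to change? Follow each hydrogen in turn. H3 goes from carbon to carbon: H3-C3 breaks and H3-C9 forms. H4 goes from oxygen to nitrogen: O4-H4 breaks and H4-N7 forms. That makes two bonds formed and two broken, all in this one step. The two heavy-atom links between them change as well: C3-O4 rises to a double bond, and C9-N7 drops to a single bond. The fluorine, the ring and both methyl groups carry no bond that changes.

What is new on the right? You now have the aldehyde `[O:4]=[CH:3]c1ccccc1F`, with its carbon-oxygen double bond at C3, and the secondary amine `C[CH2:9][NH:7]C`, where C9 has gained H3 and N7 now bears the former H4.

Counted from the separated molecules: electronic energies, gas phase, geometries from B3LYP-D3(BJ)/def2-SVP throughout. 15.6 kcal/mol at B3LYP-D3(BJ)/def2-SVP, 20.8 kcal/mol at B3LYP-D3(BJ)/def2-TZVP: this step's barrier moves by +5.2 kcal/mol between the two. Among the 50 steps of its class computed alike the median move is +5.7 kcal/mol; between +5.0 kcal/mol and +6.8 kcal/mol lie eight of ten: this step lies inside that span. For a next step of this class computed alike: add the class's median to the barrier at B3LYP-D3(BJ)/def2-SVP and allow for 1.1 kcal/mol: in eight of ten or more of these steps the sum lay that near the barrier at B3LYP-D3(BJ)/def2-TZVP. This step's own sum, 21.3 kcal/mol, misses its barrier at B3LYP-D3(BJ)/def2-TZVP by 0.5 kcal/mol: within the allowance; with nothing added the two barriers lie 5.2 kcal/mol apart; this step is itself among the 50 steps counted.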